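The structures in `C/[CH:4]=[CH:8]/[CH:2]=[CH:9]/Cl.CCC[CH:1]=[O:7]>>CCC[C@H:1]1[C@H:4](C)[CH:8]=[CH:2][C@H:9](Cl)[O:7]1` show a methyl group on C4 and a chlorine on C9, the two ends of the diene, and a propyl group on the carbonyl carbon C1, which is double-bonded to O7. Two bonds form, C4-C1 and C9-O7. C8-C2 rises to a double bond, while C4-C8, C2-C9 and C1-O7 each drop to a single bond. The drawn product is a six-membered ring containing O7.

The step drawn here, read from left to right, is a hetero-Diels-Alder reaction of a diene with a heterodienophile.

From the structures one would expect the carbonyl group to be a reluctant partner. The forecaster reasoned that the carbon-oxygen pi bond was strong and that the oxygen end was a poor acceptor without a catalyst. It thought the chlorine on C9 would draw electron density from the diene and make the approach to the aldehyde harder. The methyl and propyl groups were expected to help the new carbon-carbon bond only mildly. The reaction energy was expected to be favourable, since two pi bonds would give way to two sigma bonds. The forecaster judged that the strong carbonyl pi bond would trim this gain. It expected some further help from the oxygen lone pairs next to the chlorine-bearing carbon, and a little from the alkyl groups.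

How high the saddle point lies is the next question. The setting, unless another is named: electronic energy, ωB97M-V/def2-TZVP//B3LYP-D3(BJ)/def2-SVP, the gas phase, with a barrier measured from the separated molecules. The path computed for this step runs through the exo saddle point, though the endo one is lower in energy. The calculation finds a 28.8 kcal/mol barrier above the separated molecules, in electronic energy at ωB97M-V/def2-TZVP//B3LYP-D3(BJ)/def2-SVP in the gas phase. The blind forecast of 32.0 kcal/mol for the barrier in electronic energy above the separated molecules at ωB97M-V/def2-TZVP//B3LYP-D3(BJ)/def2-SVP in the gas phase lies 3.2 kcal/mol over the calculated value.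

Zero-point energy is the vibrational energy that a molecule keeps even in its lowest vibrational state. It enters first, with a 31.1 kcal/mol barrier above the separated molecules, in electronic energy with zero-point energy at ωB97M-V/def2-TZVP//B3LYP-D3(BJ)/def2-SVP in the gas phase. Enthalpy comes next, with a 30.0 kcal/mol barrier above the separated molecules, in enthalpy at ωB97M-V/def2-TZVP//B3LYP-D3(BJ)/def2-SVP in the gas phase. Free energy enters with a 44.6 kcal/mol barrier above the separated molecules, in free energy (harmonic, 1 atm) at ωB97M-V/def2-TZVP//B3LYP-D3(BJ)/def2-SVP in the gas phase. The treatment of the low modes brings a 45.1 kcal/mol barrier above the separated molecules, in free energy (low modes after Grimme, 1 atm) at ωB97M-V/def2-TZVP//B3LYP-D3(BJ)/def2-SVP in the gas phase. The standard state completes the series, with a 42.7 kcal/mol barrier above the separated molecules, in free energy (harmonic, 1 M) at ωB97M-V/def2-TZVP//B3LYP-D3(BJ)/def2-SVP in the gas phase and a 43.2 kcal/mol barrier above the separated molecules, in free energy (low modes after Grimme, 1 M) at ωB97M-V/def2-TZVP//B3LYP-D3(BJ)/def2-SVP in the gas phase.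

The geometries can also stay fixed while the level of theory changes. On the geometries optimised at B3LYP-D3(BJ)/def2-SVP, the saddle point's and those of the minima on both sides, the barrier in electronic energy above the separated molecules in the gas phase comes to 23.6 kcal/mol at B3LYP-D3(BJ)/def2-SVP, 32.7 kcal/mol at B3LYP/6-31G(d), 23.3 kcal/mol at B3LYP-D3(BJ)/6-31G(d), 27.4 kcal/mol at B3LYP-D3(BJ)/def2-TZVP and 28.8 kcal/mol at ωB97M-V/def2-TZVP. Three of these values can be read against the level of the geometries. For the first, with B3LYP-D3(BJ)/def2-SVP as the reference, B3LYP/6-31G(d)//B3LYP-D3(BJ)/def2-SVP gives a barrier, counted from the separated molecules, that is 9.1 kcal/mol higher, in electronic energy in the gas phase. For the second, with B3LYP-D3(BJ)/def2-SVP as the reference, B3LYP-D3(BJ)/6-31G(d)//B3LYP-D3(BJ)/def2-SVP moves the barrier, counted from the separated molecules, by no more than 0.3 kcal/mol, in electronic energy in the gas phase: the two values count as about the same. For the third, with B3LYP-D3(BJ)/def2-SVP as the reference, B3LYP-D3(BJ)/def2-TZVP//B3LYP-D3(BJ)/def2-SVP gives a barrier, counted from the separated molecules, that is 3.8 kcal/mol higher, in electronic energy in the gas phase.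

The path ends at the product `CCC[C@@H]1O[C@@H](Cl)C=C[C@H]1C`. The geometry's own level yields a reaction energy that comes to -27.0 kcal/mol between the minima at the two ends of the path, in electronic energy at B3LYP-D3(BJ)/def2-SVP in the gas phase. The home setting yields a reaction energy that comes to -28.1 kcal/mol between the minima at the two ends of the path, in electronic energy at ωB97M-V/def2-TZVP//B3LYP-D3(BJ)/def2-SVP in the gas phase. The separated species show a reaction energy that comes to -30.4 kcal/mol between the separate, relaxed molecules of the two sides, in electronic energy at ωB97M-V/def2-TZVP//B3LYP-D3(BJ)/def2-SVP in the gas phase. The blind forecast of -20.0 kcal/mol for the reaction energy in electronic energy between the separate, relaxed molecules of the two sides at ωB97M-V/def2-TZVP//B3LYP-D3(BJ)/def2-SVP in the gas phase lies 10.4 kcal/mol over the calculated value.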